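The forecaster could see the two reactants, `C=[N:6][C:4](=C)C` and `O[C:3]#[N:9]`, the product `C=[N:6]/[C:3](O)=[N:9]\[C:4](=C)C`, and the list of bonds that change; it could see no length, no bond order and no energy of the calculation. The drawn structures say this much. In the reactants N6 carries a methylene group through a double bond and is singly bonded to C4, the carbon that bears a methyl group and a terminal methylene. C3 carries the hydroxyl group and is triply bonded to N9. In the product N6 is bonded to C3 and N9 to C4, while C4 and N6 are no longer bonded. Two bonds form, N6-C3 and C4-N9, and one breaks, C4-N6. The drawn triple bond C3-N9 drops to a double bond. The four reacting atoms make up a ring of four atoms at the transition state.

The forecaster reasoned that the hydroxyl group would weaken C3 as an electrophile. It reasoned that N6 would nonetheless be a good enough nucleophile to attack C3, so that the new bond between them should have come a long distance at the transition state. The forecaster expected the shift of C4 from one nitrogen to the other to be the harder part, because an alkenyl carbon in so small a ring should overlap poorly with both nitrogens. It expected the breaking bond to be stretched but not severed. The forecaster thought that the methyl and methylene groups on C4 would steady some positive character there. The forecaster judged that an exchange of this kind should cost more than a plain addition, and it expected a transition state of central position.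

The saddle point and the energies are the RGD1 data set's: electronic energies at B3LYP-D3/TZVP in the gas phase, each side as the set optimised it, each molecule on its own. The set assigned the saddle point to this reaction with a trained classifier and reports no path followed from it at a DFT level. Bond orders (Wiberg, IAO basis) and IAO charges are ours, at B3LYP-D3(BJ)/def2-SVP on the set's geometries.

The geometry of the four-membered ring comes next, beginning with the new bond from the imine nitrogen to the cyano carbon. The optimised saddle point has N6-C3 measuring 1.44 Å at the transition state. The forecast of 1.70 Å for N6-C3 is 0.26 Å longer than the calculated value. The bond that breaks appears there as C4-N6 measuring 1.78 Å. On this second length: the forecast of 1.95 Å for C4-N6 is 0.17 Å longer than the calculated value. The third side of the ring is C4-N9 measuring 1.97 Å.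

How far has each bond come in bond order? For the attack on C3, N6-C3 has made 88% of its change in bond order. For the two bonds at the migrating carbon, C4-N6 has made 49% of its change in bond order, and C4-N9 has made 41% of its change in bond order. Over the set, the three forming and breaking bonds have made 59% of their change in bond order on average. As to the position of the saddle point, the blind forecast that the transition state would be central holds: the saddle point is central.

The energies remain. The addition comes with a reaction energy of -24.5 kcal/mol. The back reaction faces a reverse barrier above the product that comes to 83.0 kcal/mol. In the forward direction the calculation finds a barrier of 58.5 kcal/mol above the separate reactants. Concerning this height, the blind forecast of 38.0 kcal/mol for the barrier lies 20.5 kcal/mol under the calculated value.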